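Student: When someone quotes the barrier of this cycloaddition, which number do they mean?

Tutor: Start from the drawing. The reaction is `COC(=O)[C:8]#[N+:2][N-:5]C.FC(F)(F)[C:9]#[CH:7]>>COC(=O)[c:8]1[n:2][n:5](C)[c:9](C(F)(F)F)[cH:7]1`. In `COC(=O)[C:8]#[N+:2][N-:5]C` the carbon end C8 carries a methyl ester group, the central nitrogen N2 has the formal positive charge, and the nitrogen end N5 has the formal negative charge and a methyl group. In `FC(F)(F)[C:9]#[CH:7]` one alkyne carbon, C9, carries the trifluoromethyl group and the other, C7, carries only a hydrogen. C8-C7 forms and N5-C9 forms, and the reacting atoms make a ring of five atoms at the transition state.

A forecaster who saw only these structures reasoned that the ester group and the trifluoromethyl group should leave both partners short of electrons. It reasoned that this would weaken the usual orbital pairing of the two, so the barrier should not be especially small. The open hydrogen-bearing end of the alkyne was expected to ease the approach somewhat. For the reaction energy, the forecaster argued that two pi bonds would be traded for two sigma bonds, and that the ring formed directly should add further stabilisation.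

Now a convention is needed: the level is ωB97M-V/def2-TZVP//B3LYP-D3(BJ)/def2-SVP in the gas phase and the energies are given in electronic energy, unless something else is named; a barrier is counted from the separated molecules. With that convention the calculation gives a barrier in electronic energy above the separated molecules at ωB97M-V/def2-TZVP//B3LYP-D3(BJ)/def2-SVP in the gas phase that comes to 3.8 kcal/mol. On the height of the climb, the blind forecast of 13.0 kcal/mol for the barrier in electronic energy above the separated molecules at ωB97M-V/def2-TZVP//B3LYP-D3(BJ)/def2-SVP in the gas phase was 9.2 kcal/mol too high. The energy between the two sides is a reaction energy in electronic energy between the separate, relaxed molecules of the two sides at ωB97M-V/def2-TZVP//B3LYP-D3(BJ)/def2-SVP in the gas phase that comes to -121.0 kcal/mol. The blind forecast of -76.0 kcal/mol for the reaction energy in electronic energy between the separate, relaxed molecules of the two sides at ωB97M-V/def2-TZVP//B3LYP-D3(BJ)/def2-SVP in the gas phase was 45.0 kcal/mol too high.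

Your question begins with the starting point of the count. The two molecules form a complex on their way to the saddle point, and from that zero one finds a barrier in electronic energy above the complex of the two partners at ωB97M-V/def2-TZVP//B3LYP-D3(BJ)/def2-SVP in the gas phase that comes to 7.5 kcal/mol. At the level of the geometries themselves, counted from the complex of the two partners the barrier in electronic energy at B3LYP-D3(BJ)/def2-SVP in the gas phase is 6.4 kcal/mol higher than counted from the separated molecules. Keep basis-set superposition in mind: with a double-zeta basis, partners that sit close use each other's basis functions, so the complex and the saddle point both come out a few kcal/mol too low relative to the separated molecules.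

Next comes the level of theory, with the geometries kept as they are: on the geometries optimised at B3LYP-D3(BJ)/def2-SVP, the saddle point's and those of the minima on both sides, the barrier in electronic energy above the separated molecules in the gas phase comes to -1.2 kcal/mol at B3LYP-D3(BJ)/def2-SVP, 4.0 kcal/mol at ωB97X-D/6-311+G(d,p), 6.0 kcal/mol at ωB97X-D/def2-TZVP and 3.8 kcal/mol at ωB97M-V/def2-TZVP. Against the geometry's own level, in electronic energy in the gas phase, the change from B3LYP-D3(BJ)/def2-SVP to ωB97X-D/6-311+G(d,p)//B3LYP-D3(BJ)/def2-SVP raises the barrier, counted from the separated molecules, by 5.2 kcal/mol. With the other basis set, in electronic energy in the gas phase, the change from B3LYP-D3(BJ)/def2-SVP to ωB97X-D/def2-TZVP//B3LYP-D3(BJ)/def2-SVP raises the barrier, counted from the separated molecules, by 7.2 kcal/mol.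

The medium is the remaining setting. For the two models of acetonitrile, going from the gas phase to a conductor-like polarizable continuum model of acetonitrile at B3LYP-D3(BJ)/def2-SVP, in electronic energy, raises the barrier, counted from the separated molecules, by 2.1 kcal/mol, and going from the gas phase to the SMD (solvation model based on density) continuum model of acetonitrile at B3LYP-D3(BJ)/def2-SVP, in electronic energy, raises the barrier, counted from the separated molecules, by 1.6 kcal/mol. For toluene, going from the gas phase to a conductor-like polarizable continuum model of toluene at B3LYP-D3(BJ)/def2-SVP, in electronic energy, raises the barrier, counted from the separated molecules, by 1.2 kcal/mol, and going from the gas phase to the SMD (solvation model based on density) continuum model of toluene at B3LYP-D3(BJ)/def2-SVP, in electronic energy, moves the barrier, counted from the separated molecules, by 0.8 kcal/mol, which counts as about the same.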